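`COC(=O)[C:1]#[N+:8][N-:9]C.N#C[C:4]#[C:7]C#N`

Notes to self on what "the barrier" means for this cycloaddition. Bonds to track: C1-C4 forms and N9-C7 forms. C1 carries the ester group, N9 carries a methyl group, and C4 and C7 each carry a cyano group. The partners are `COC(=O)[C:1]#[N+:8][N-:9]C` and `N#C[C:4]#[C:7]C#N`, and the product is `COC(=O)[c:1]1[n:8][n:9](C)[c:7](C#N)[c:4]1C#N`. N8 already links C1 and N9, and C4 is already joined to C7, so the two new bonds close a ring of five atoms in the product.

Questions before any number. How high is the saddle point above the starting complex? And how does that height depend on the kind of energy quoted for the very same saddle point?

Convention, said once: barriers are counted from the complex of the two partners; unless something else is named they are given in electronic energy, in the gas phase, at ωB97M-V/def2-TZVP//B3LYP-D3(BJ)/def2-SVP.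

Start with the bare quantity. The calculation finds a barrier in electronic energy above the complex of the two partners at ωB97M-V/def2-TZVP//B3LYP-D3(BJ)/def2-SVP in the gas phase that comes to 6.3 kcal/mol.

Next rung is zero-point energy. Zero-point energy is the vibrational energy that a molecule keeps even in its ground vibrational state, summed over all its modes. For this step, going from electronic energy to electronic energy with zero-point energy at B3LYP-D3(BJ)/def2-SVP in the gas phase moves the barrier, counted from the complex of the two partners, by 0.0 kcal/mol, which counts as about the same.

Then the thermal terms. On the enthalpy rung, going from electronic energy to enthalpy at B3LYP-D3(BJ)/def2-SVP in the gas phase moves the barrier, counted from the complex of the two partners, by 0.8 kcal/mol, which counts as about the same. The number to write down there is a barrier in enthalpy above the complex of the two partners at ωB97M-V/def2-TZVP//B3LYP-D3(BJ)/def2-SVP in the gas phase that comes to 5.4 kcal/mol.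

Now free energy, with all modes treated as harmonic. Here going from electronic energy to free energy (harmonic, 1 atm) at B3LYP-D3(BJ)/def2-SVP in the gas phase raises the barrier, counted from the complex of the two partners, by 2.3 kcal/mol.

What happens when the low modes get the other treatment? In that case going from electronic energy to free energy (low modes after Grimme, 1 atm) at B3LYP-D3(BJ)/def2-SVP in the gas phase raises the barrier, counted from the complex of the two partners, by 1.3 kcal/mol. Computed that way, the step has a barrier in free energy (low modes after Grimme, 1 atm) above the complex of the two partners at ωB97M-V/def2-TZVP//B3LYP-D3(BJ)/def2-SVP in the gas phase that comes to 7.6 kcal/mol.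

Last item is the standard state. Does changing it move a barrier that is counted from the complex? With the harmonic treatment kept, the step shows a barrier in free energy (harmonic, 1 M) above the complex of the two partners at ωB97M-V/def2-TZVP//B3LYP-D3(BJ)/def2-SVP in the gas phase that comes to 8.6 kcal/mol.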